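Student: How close can somebody get to the barrier and the transition-state geometry of this fragmentation from the drawn structures alone?

Let us begin with what the forecaster had in view. It saw the reactant `O=[CH:3][CH2:6][C@H:7]1CN1`, the two products `[CH2:6]=[C:7]1CN1` and `[CH2:3]=O`, the bonds that change, and the method that was going to be used. It saw no energy, no distance and no bond order. The drawing itself says this. An aldehyde carbon, C3, is joined through the methylene carbon C6 to C7, a carbon of a three-membered ring that also holds a nitrogen. C7 carries the hydrogen H7. In the step C7-H7 breaks, C3-H7 forms and C3-C6 breaks. C6-C7 rises to a double bond that stands outside the small ring. The aldehyde carbon leaves with H7 as the second product.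

Now the reasoning. The forecaster pictured the four reacting atoms as a tight ring through which the hydrogen has to pass. It reasoned that the hydrogen would be only weakly bound to either carbon on the way, so that the barrier should be very high. The forecaster argued that turning a carbon of the small ring into an alkene carbon should make the product costly in energy. From that cost the forecaster inferred that the transition state would be late. The hydrogen was expected to lie roughly midway between its two carbons, with a lean toward C3.

Then comes the calculation, and geometry is the place to start. The reacting atoms form a ring of four atoms at the saddle point. The new bond to hydrogen comes out as C3-H7 measuring 1.25 Å at the transition state, on the way to C3-H7 measuring 1.12 Å at the product end of the path. On this distance, the blind forecast of 1.45 Å for C3-H7 at the transition state was 0.20 Å too long. The old bond to hydrogen starts as C7-H7 measuring 1.10 Å at the reactant end of the path, and the optimised saddle point has C7-H7 measuring 1.76 Å at the transition state. The forecast of 1.42 Å for C7-H7 was 0.34 Å too short. The carbon-carbon bond that has to go is found as C3-C6 measuring 1.51 Å at the reactant end of the path and as C3-C6 measuring 1.70 Å at the transition state. The motion across the saddle point belongs to a single imaginary frequency of 1037i cm-1, and in it C7-H7 makes up 74% of the stretching of the three forming and breaking bonds in the imaginary mode.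

How far has each bond come? A convention is needed for that: by bond order is meant the Wiberg bond order in the IAO basis, by charge the IAO charge, at B3LYP-D3(BJ)/def2-SVP. On this scale C3-H7 has covered 72% of the way to its product bond order at the transition state, and C7-H7 has covered 81% of the way to its product bond order. For the carbon-carbon bond, C3-C6 has covered 29% of the way to its product bond order. As an overall figure, the three forming and breaking bonds have made 61% of their change in bond order on average. Concerning the position of the saddle point, the blind forecast that the transition state would be late holds: the saddle point is late.

What remains is the height. A word on the bookkeeping: barriers are counted from the minimum at the reactant end of the path; unless something else is named they are given in electronic energy, in the gas phase, at ωB97M-V/def2-TZVP//B3LYP-D3(BJ)/def2-SVP. The step ends at a reaction energy of 33.5 kcal/mol in electronic energy between the minima at the two ends of the path at ωB97M-V/def2-TZVP//B3LYP-D3(BJ)/def2-SVP in the gas phase. The geometry method itself yields a barrier of 80.9 kcal/mol in electronic energy above the minimum at the reactant end of the path at B3LYP-D3(BJ)/def2-SVP in the gas phase. A second functional on the same structures arrives at a barrier of 85.1 kcal/mol in electronic energy above the minimum at the reactant end of the path at M06-2X/def2-TZVP//B3LYP-D3(BJ)/def2-SVP in the gas phase. The reference value of this answer is a barrier of 85.5 kcal/mol in electronic energy above the minimum at the reactant end of the path at ωB97M-V/def2-TZVP//B3LYP-D3(BJ)/def2-SVP in the gas phase. As to the height, the blind forecast of 88.0 kcal/mol for the barrier in electronic energy above the minimum at the reactant end of the path at ωB97M-V/def2-TZVP//B3LYP-D3(BJ)/def2-SVP in the gas phase was 2.5 kcal/mol too high.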